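Start at the reactant end of the path, before any bond has started to change, and take the step as drawn: `O=[c:5]1[o:1][c:9](-c2ccco2)[n:2][s:7]1>>O=[C:5]=[O:1].c1coc([C:9]#[N+:2][S-:7])c1`. The step drawn here, read from left to right, is a loss of carbon dioxide from a 1,3,4-oxathiazol-2-one to a nitrile sulfide.

What do you have on the left? One neutral molecule, `O=[c:5]1[o:1][c:9](-c2ccco2)[n:2][s:7]1`. Walk round its ring and you count five atoms: a carbonyl carbon, an oxygen, a second carbon, a nitrogen and a sulfur. Now put the labels on. C5 is the carbonyl carbon, and its two ring neighbours are O1 and S7. O1 is bonded to C9, C9 to N2, and N2 to S7, and that closes the ring.

What sits on these atoms? C9 carries a furan ring, attached through the furan carbon next to the furan oxygen. C5 carries its unlabelled carbonyl oxygen. O1, N2 and S7 carry no further group, and none of the five ring atoms bears a hydrogen.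

Which bonds have to change? Two bonds break: C9-O1 breaks, and S7-C5 breaks. Cut both of them and the ring comes apart into two fragments. One fragment holds C5, O1 and the carbonyl oxygen. The other holds C9, N2 and S7, with the furan ring still on C9.

What becomes of the first fragment? C5-O1 rises to a double bond. C5 now has a double bond to each of its two oxygens, and you have carbon dioxide, `O=[C:5]=[O:1]`.

And the second fragment? It is drawn as `c1coc([C:9]#[N+:2][S-:7])c1`. Here C9 and N2 are joined by a triple bond, N2 bears a formal positive charge, and S7 bears a formal negative charge. The bond between nitrogen and sulfur stands on both sides of the arrow, and so does the bond from C9 to the furan ring.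

Notice the count on the two sides: one molecule goes in, two come out, and no bond forms between atoms that were apart at the start.

Energies are electronic, at B3LYP-D3(BJ)/def2-SVP in the gas phase, counted from the minimum at the reactant end of the path; how far a bond has come means the share made of its change in Wiberg bond order between the path's two ends. 35.1 kcal/mol is the barrier, +7.6 kcal/mol the reaction energy. The saddle point in numbers: C9-O1 2.03 Å (bond order 0.28) and S7-C5 2.22 Å (bond order 0.51). 62%: so far, on the mean, the two breaking bonds have come at the saddle point; over 44 steps of the class, computed alike, the median is 62%, and the middle eight tenths run from 61% to 63%: this step lies at that median. Halved at the median of their reaction energies, +8.6 kcal/mol, these steps show a median of 62% at the saddle points of the less uphill half and of 62% in the other half: in this class the two halves do not part clearly; this step is of the less uphill half. Three classes computed alike, in the order of their median reaction energies, each with that median and with the median of how far the bonds have come at its saddle points: 223 steps of the kind a 1,3-dipolar cycloaddition of a nitrone to an alkyne: -43.3 kcal/mol, 31%; 90 steps of the kind a [3,3]-sigmatropic rearrangement of an allylic imidate to an amide (the Overman type): -19.1 kcal/mol, 45%; this step's own class, 44 steps: +8.6 kcal/mol, 62%. In 100 of every 100 steps of this step's class the bond that stands in C9-O1's place is further along at the saddle point than the one in S7-C5's, in 0 the other way round; in 0 the two are level or no call can be made; in this step C9-O1 is the further along. With the geometries unchanged, a better level, ωB97M-V/def2-TZVP, gives this step a barrier of 43.3 kcal/mol and a reaction energy of +17.6 kcal/mol. At ωB97M-V/def2-TZVP the median reaction energy for this step's class would be about +18 kcal/mol in place of +8.6 kcal/mol.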